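Notes to self, the reaction as drawn: `C[C:9]#[N+:3][CH2-:4].C1C[CH:6]=[CH:2]O1>>C[C:9]1=[N:3][CH2:4][C@@H:6]2CCO[C@H:2]12`. Two bonds have to be made, C9-C2 and C4-C6, and nothing is drawn as breaking outright. C2-C6 drops to a single bond, and N3-C9 drops from a triple to a double bond. C9 is the carbon that carries the methyl group, and it sits next to N3, which bears the formal positive charge. C4 is the methylene end, with the formal negative charge. C2 and C6 are the two alkene carbons of the oxygen ring, and the ring oxygen stands on C2. In the product, C9, N3, C4, C6 and C2 make a five-membered ring, and that ring shares C2-C6 with the ring that holds the oxygen.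

As drawn, from left to right, this step is a 1,3-dipolar cycloaddition of a nitrile ylide to an alkene.

The saddle point and the minima on both sides were optimised at B3LYP-D3(BJ)/def2-SVP, and the frequencies come from there as well. Every other level in these notes is a single point on those structures. Open for now: how high is the barrier at the geometry's own level, what does each other level give for it, and how far does each value sit from the first? And what does each level give for the reaction energy? What follows is electronic energy at B3LYP-D3(BJ)/def2-SVP in the gas phase, with each barrier counted from the separated molecules, wherever nothing else is named.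

Start with the level that found the geometry. The calculation finds a barrier that comes to 5.5 kcal/mol in electronic energy above the separated molecules at B3LYP-D3(BJ)/def2-SVP in the gas phase. For the step as a whole, the same level yields a -71.6 kcal/mol reaction energy in electronic energy between the separate, relaxed molecules of the two sides at B3LYP-D3(BJ)/def2-SVP in the gas phase.

Now the other levels, one functional after another. First comes the other level from the same family of names. It yields a barrier that comes to 11.1 kcal/mol in electronic energy above the separated molecules at B3LYP/6-31G(d)//B3LYP-D3(BJ)/def2-SVP in the gas phase, and for the step as a whole a -68.3 kcal/mol reaction energy in electronic energy between the separate, relaxed molecules of the two sides at B3LYP/6-31G(d)//B3LYP-D3(BJ)/def2-SVP in the gas phase. Set against B3LYP-D3(BJ)/def2-SVP, B3LYP/6-31G(d)//B3LYP-D3(BJ)/def2-SVP raises the barrier, counted from the separated molecules, by 5.6 kcal/mol; both barriers are in electronic energy in the gas phase.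

Next, a pair: one functional, two basis sets. What does each member give? The member on the geometry's basis set yields a barrier that comes to 4.5 kcal/mol in electronic energy above the separated molecules at PBE0-D3(BJ)/def2-SVP//B3LYP-D3(BJ)/def2-SVP in the gas phase, with a -81.3 kcal/mol reaction energy in electronic energy between the separate, relaxed molecules of the two sides at PBE0-D3(BJ)/def2-SVP//B3LYP-D3(BJ)/def2-SVP in the gas phase. Set against B3LYP-D3(BJ)/def2-SVP, PBE0-D3(BJ)/def2-SVP//B3LYP-D3(BJ)/def2-SVP moves the barrier, counted from the separated molecules, by 1.0 kcal/mol: the two values count as about the same; both barriers are in electronic energy in the gas phase. Its partner on the other basis set yields a barrier that comes to 6.2 kcal/mol in electronic energy above the separated molecules at PBE0-D3(BJ)/def2-TZVP//B3LYP-D3(BJ)/def2-SVP in the gas phase, with a -77.7 kcal/mol reaction energy in electronic energy between the separate, relaxed molecules of the two sides at PBE0-D3(BJ)/def2-TZVP//B3LYP-D3(BJ)/def2-SVP in the gas phase. Set against B3LYP-D3(BJ)/def2-SVP, PBE0-D3(BJ)/def2-TZVP//B3LYP-D3(BJ)/def2-SVP moves the barrier, counted from the separated molecules, by 0.7 kcal/mol: the two values count as about the same; both barriers are in electronic energy in the gas phase.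

Two levels remain, each with a functional of its own. The one on the geometry's basis set yields a barrier that comes to 7.6 kcal/mol in electronic energy above the separated molecules at ωB97X-D/def2-SVP//B3LYP-D3(BJ)/def2-SVP in the gas phase, with a -80.4 kcal/mol reaction energy in electronic energy between the separate, relaxed molecules of the two sides at ωB97X-D/def2-SVP//B3LYP-D3(BJ)/def2-SVP in the gas phase. Set against B3LYP-D3(BJ)/def2-SVP, ωB97X-D/def2-SVP//B3LYP-D3(BJ)/def2-SVP raises the barrier, counted from the separated molecules, by 2.1 kcal/mol; both barriers are in electronic energy in the gas phase. The remaining level yields a barrier that comes to 8.8 kcal/mol in electronic energy above the separated molecules at M06-2X/def2-TZVP//B3LYP-D3(BJ)/def2-SVP in the gas phase, with a -74.2 kcal/mol reaction energy in electronic energy between the separate, relaxed molecules of the two sides at M06-2X/def2-TZVP//B3LYP-D3(BJ)/def2-SVP in the gas phase. Set against B3LYP-D3(BJ)/def2-SVP, M06-2X/def2-TZVP//B3LYP-D3(BJ)/def2-SVP raises the barrier, counted from the separated molecules, by 3.3 kcal/mol; both barriers are in electronic energy in the gas phase.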